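`O=C(Nc1ccc([S:3](=O)(=O)[CH:4]2[CH2:1][CH2:5][O:7][CH2:6][CH2:2]2)cc1)c1ccc([N+](=O)[O-])o1`

A: Every bond stays in place on both sides of the step, and the whole arm stays as drawn: a furan ring carrying a nitro group, an amide, a benzene ring, then the sulfonyl sulfur S3. Here is the molecule: `O=C(Nc1ccc([S:3](=O)(=O)[CH:4]2[CH2:1][CH2:5][O:7][CH2:6][CH2:2]2)cc1)c1ccc([N+](=O)[O-])o1`.

B: The step is a tetrahydropyran ring moving out of its chair.

A: The moving part is the saturated ring C1-C5-O7-C6-C2-C4. C4 holds S3 and a hydrogen, C1 and C2 flank C4, and C5 and C6 flank the ring oxygen O7, across the ring from C4.

B: The origin of both energies and geometries is a neural network potential, OrbMol v2.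

A: The drawing leaves the shape open. Is S3 axial or equatorial on C4 at the start?

B: The chair is the one in which S3 on C4 is axial. A chair with an axial group need not be the lower of the ring's two chairs.

A: What shape does the ring take at each end, and how puckered is it along the way?

B: A chair lies at the start and a twist-boat at the end. The total pucker of the ring goes from 0.54 Å in the chair to 0.58 Å at the top and to 0.78 Å in the twist-boat.

A: How high is the barrier?

B: Barriers start from the starting minimum, as gas-phase electronic energy.

A: On that scale the ring crosses a saddle point 7.9 kcal/mol above the start.

B: The path started from a single initial conformer.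

A: Where does the twist-boat land?

B: The second minimum sits 3.6 kcal/mol above the first. That leaves 4.3 kcal/mol for the reverse step.

A: The potential imitates ωB97M-V with def2-TZVPD.

B: The sulfonyl arm rides on C4 through all of this, and the amide and the furan ring sit at its far end, outside the moving part.

A: What lies past the twist-boat?

B: The inverted chair lies beyond this step and was not calculated.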